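Start with what you can read off the drawing, the groups on and next to the reacting atoms: `FC(F)(F)[C:8]1=[C:4](C(F)(F)F)[C@@:3]2(c3ccncc3)O[C@@H:5]1[CH:1]=[CH:7]2>>FC(F)(F)[C:8]#[C:4]C(F)(F)F.c1cc(-[c:3]2o[cH:5][cH:1][cH:7]2)ccn1`. As drawn, from left to right, this step is a retro-Diels-Alder loss of an alkyne from a 7-oxanorbornadiene to a furan. What sits where in the reactant? C8 and C4 are joined by a double bond, and each of them bears a trifluoromethyl group. C3 and C5 are the two bridgehead carbons, and the ring oxygen links them. C3 bears a pyridine ring, attached through the ring carbon opposite the ring nitrogen, and it carries no hydrogen. C5 bears one hydrogen. C1 and C7 share the other double bond, with one hydrogen each; C7 is bonded to C3, and C1 is bonded to C5. How are the rings built? Two five-membered rings share the oxygen, and a six-membered ring runs through all six carbons of the bicycle.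

Which bonds change? C3-C4 breaks and C5-C8 breaks, and these are the two single bonds that tie the bridge bearing the trifluoromethyl groups to the bridgeheads. C8-C4 rises to a triple bond. On the other bridge, C3-C7 rises to a double bond, C1-C5 rises to a double bond, and C7-C1 drops to a single bond. The oxygen keeps its bonds to C3 and C5. What comes out? Two molecules: the alkyne `FC(F)(F)C#CC(F)(F)F`, with a trifluoromethyl group on each end of its new triple bond, and the furan `[cH:1]1[cH:5]o[c:3](-c2ccncc2)[cH:7]1`, in which C3 bears the pyridine ring and C5 its hydrogen.

On geometries from B3LYP-D3(BJ)/def2-SVP throughout: electronic energies in the gas phase, with barriers from the reactant at its lowest located minimum. Between B3LYP-D3(BJ)/def2-SVP and B3LYP-D3(BJ)/def2-TZVP this step's barrier moves by -2.3 kcal/mol: from 28.8 kcal/mol to 26.5 kcal/mol. Its class, 153 steps computed alike, has a median of -1.6 kcal/mol for that change, with eight of ten from -2.4 kcal/mol to -1.2 kcal/mol: this step lies inside that span. In eight of ten or more of these steps the class's median, added to the barrier at B3LYP-D3(BJ)/def2-SVP, gave the barrier at B3LYP-D3(BJ)/def2-TZVP to within 0.8 kcal/mol: on a next step of the class computed alike allow for that much. Held against this step: the sum, 27.2 kcal/mol, lies 0.7 kcal/mol from the barrier at B3LYP-D3(BJ)/def2-TZVP, 26.5 kcal/mol: inside the allowance. This step's barrier is better taken from ωB97M-V/def2-TZVP, which on the same geometries gives 35.9 kcal/mol.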